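What does the step `C[CH2:3][C:4](=O)O.NC(O)[CH:2]=[CH2:8]>>C[CH2:3][CH2:8][CH:2](C(N)O)[C:4](=O)O` do to its bonds along the path, and how high is its barrier?

In the acid, C4 is the carboxyl carbon, bearing the carbonyl oxygen and the hydroxyl group, and its neighbour C3 is a methylene carbon that carries a methyl group. In the other molecule, C2 and C8 are the two carbons of the double bond: C8 is the terminal methylene end, and C2 carries a carbon that bears an amino group and a hydroxyl group. The bond C2-C4 forms, the bond C8-C3 forms, C3-C4 breaks, and C2-C8 drops to a single bond, so the alkene inserts into a carbon-carbon bond of the acid. The reacting atoms C2, C3, C4 and C8 make up a ring of four atoms at the transition state.

From the structures one would expect a thermal four-center process of this kind to have no favorable orbital topology. The forecaster reasoned that no heteroatom on the reacting atoms could relay the electrons through a cyclic array. The forecaster argued that C3 would leave as a bare primary carbon with no stabilizing substituent. That should be the costliest possible situation for the barrier. The forecaster reasoned that C3 would have no cause to seek C8 until C3-C4 had largely broken. It therefore expected C3-C4 to change earlier than C8-C3. The forecaster pictured a path in two stages, with cleavage and carboxyl migration in the first and the ethyl carbon swinging onto C8 in the second. The cost of the bond breaking should put the transition state at the centre of the path.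

Now to what the calculation finds. Unless something else is named, an energy here is an electronic energy at B3LYP-D3(BJ)/def2-SVP in the gas phase, and a barrier is counted from the complex of the two partners. Bond orders are Wiberg bond orders in the IAO basis.

The bonds to follow are C2-C4, C8-C3 and C3-C4: 23% into the stretch of the path in which the bonds change, the electronic energy at B3LYP-D3(BJ)/def2-SVP in the gas phase stands at 69.3 kcal/mol above the complex of the two partners; C2-C4 is 2.12 Å long (bond order 0.17), C8-C3 is 2.38 Å long (0.03), C3-C4 is 1.84 Å long (0.76).

Where does the transition state lie? The transition state lies at 47% of the stretch of the path in which the bonds change. The blind forecast that the transition state would be central holds: the three forming and breaking bonds have made 45% of their change in bond order at the transition state, on average: by that measure (under 40% early, over 60% late) it is central; where it lies on the way, in per cent of the stretch, is another measure.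

How high does it stand? The calculation gives a 98.0 kcal/mol barrier in electronic energy above the complex of the two partners at ωB97M-V/def2-TZVP//B3LYP-D3(BJ)/def2-SVP in the gas phase. Beside it stands a 94.4 kcal/mol barrier in electronic energy above the complex of the two partners at B3LYP-D3(BJ)/def2-SVP in the gas phase. The blind forecast of 78.0 kcal/mol for the barrier in electronic energy above the complex of the two partners at B3LYP-D3(BJ)/def2-SVP in the gas phase lies 16.4 kcal/mol under the calculated value.

Do the bonds change one after the other? The blind forecast that C3-C4 would change before C8-C3 along the path has the numbers leaning in its favor: they put C3-C4 ahead, though not by enough on every measure for a firm call. As for the profile, the forecast that the path would run in two stages does not hold: the path has a single stage.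

Then take C2-C4, C8-C3 and C3-C4 again: 51% into the stretch of the path in which the bonds change, the electronic energy at B3LYP-D3(BJ)/def2-SVP in the gas phase stands at 93.2 kcal/mol above the complex of the two partners; C2-C4 is 1.86 Å long (bond order 0.54), C8-C3 is 2.26 Å long (0.39), C3-C4 is 2.08 Å long (0.34). At 51% of that stretch the path is not yet at its end: the energy there lies 112.6 kcal/mol above the minimum at the product end of the path. The step comes out with a reaction energy of -19.4 kcal/mol in electronic energy between the minima at the two ends of the path at B3LYP-D3(BJ)/def2-SVP in the gas phase.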